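Which bonds have to be made and broken in `C[S@@:3](=[O:5])[CH2:8][CH2:2]c1ccc(C#N)cc1>>C[S:3][OH:5].N#Cc1ccc([CH:2]=[CH2:8])cc1`, and how is the reaction energy of this step corrected?

The step drawn here, read from left to right, is a sulfoxide syn elimination.

Let us take the bonds by their labels. H2-O5 is the new bond on the product side. H2-C2 and C8-S3 are gone from that side. C2-C8 rises to a double bond. The bond between the sulfur S3 and the oxygen O5 is drawn double on the left and single on the right.

On the left stands one molecule, the sulfoxide `C[S@@:3](=[O:5])[CH2:8][CH2:2]c1ccc(C#N)cc1`. Its sulfur S3 is a stereocentre as drawn and carries a methyl group. C8 is a methylene carbon, and C2 is a second methylene carbon, which holds H2 and an aromatic ring. That ring bears a cyano group para to C2.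

On the right stand two molecules. One is methanesulfenic acid, `C[S:3][OH:5]`, in which O5 carries the former H2 as a hydroxyl group on sulfur, and S3 is a stereocentre no longer. The other is para-cyanostyrene, `[CH2:8]=[CH:2]c1ccc(C#N)cc1`, whose vinyl group is made up of C2 and C8. C8 is the terminal methylene end of that vinyl group, and C2 is the carbon attached to the ring.

For both reaction energies the reactant side's energy is taken off the product side's: a difference between the separate, relaxed molecules of the two sides; the class is one in which one molecule becomes two; energies, geometries and harmonic frequencies alike come from B3LYP-D3(BJ)/def2-SVP, gas phase; each species counts as an ideal gas at 1 atm, 298.15 K.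

The correction of this step is -15.5 kcal/mol: its reaction energy is 11.0 kcal/mol in electronic energy and -4.5 kcal/mol in free energy.

The entropy term alone comes to -13.3 kcal/mol: two molecules move and turn freely where one did, and what was vibration is now free motion; beside the entropy term stands -2.2 kcal/mol of zero-point energy and thermal enthalpy.

Over all 8,144 computed steps in which one molecule becomes two, whatever their class, none larger than 24 non-hydrogen atoms, -15.1 kcal/mol is the median correction, and from -17.1 kcal/mol to -13.3 kcal/mol lie four in five; for a step whose class is not counted, that gives: electronic reaction energy less 15.1 kcal/mol, margin 2.0 kcal/mol. That margin comes from the steps counted, most of which lose a small molecule, and does not hold for every class: many steps that split a molecule take off about 18 kcal/mol.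

In this class by itself 93 steps are counted: a median correction of -15.5 kcal/mol, with four in five from -17.1 kcal/mol to -14.4 kcal/mol; this step lies inside that range.

With the class known, take 15.5 kcal/mol off a further step's electronic reaction energy to get the one in free energy, with a margin of 1.6 kcal/mol (how far that range reaches from its median); both margins are on the correction between the two kinds of energy, neither on the level's own error.

Here the rule by the count of molecules yields -4.1 kcal/mol and the calculation -4.5 kcal/mol: a gap of 0.4 kcal/mol, inside that rule's margin of 2.0 kcal/mol.

With the class's median, 11.0 kcal/mol less 15.5 kcal/mol, the estimate for this step, -4.5 kcal/mol, meets the computed value to the tenth; the nearer estimate is the class's. A basis as small as def2-SVP describes oxidised sulfur poorly. On the same geometries the more reliable ωB97M-V/def2-TZVP gives this step an electronic reaction energy of +18.3 kcal/mol. In free energy that makes +2.8 kcal/mol, which is uphill, not downhill.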